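The labels in `C=[C:4](O)[N:2](N)[C:3](=O)[OH:9]>>C=[C:4](O)[OH:9].N[N:2]=[C:3]=O` name the bonds that have to be made and broken: C4-O9 forms, N2-C4 and C3-O9 break, and N2-C3 rises to a double bond. Steps of two public data sets, computed anew, with the same pattern of forming, breaking and order-changing bonds between the same elements make up its class. The reactant, `C=[C:4](O)[N:2](N)[C:3](=O)[OH:9]`, is a single neutral molecule built around the nitrogen N2. This atom carries three substituents as drawn: an amino group, the carbon C3 and the carbon C4, each joined to it by a single bond. C3 is the carbon of a carbamic acid group and bears a carbonyl oxygen and the hydroxyl oxygen O9. C4 is an enol carbon: it bears a separate hydroxyl group and is doubly bonded to a methylene end. As drawn, O9 stands two bonds from N2 and three bonds from C4. The four reacting atoms are therefore two carbons, one nitrogen and one oxygen, and at the saddle point N2, C3, O9 and C4 form a ring of four atoms. O9 keeps its hydrogen, so a whole hydroxyl group passes from C3 to C4, and no bond to hydrogen appears among the bonds that change. One molecule gives two neutral products. In `C=[C:4](O)[OH:9]`, the new bond C4-O9 leaves C4 with two hydroxyl groups beside its methylene end. In `N[N:2]=[C:3]=O`, the amino group stands on N2, and N2 is doubly bonded to C3, which still bears its carbonyl oxygen: this product is an isocyanate with an amino group on its nitrogen. Barriers from the minimum at the reactant end of the path, in electronic energy, in the gas phase, on geometries optimised at B3LYP-D3(BJ)/def2-SVP. This step's barrier reads 77.5 kcal/mol at B3LYP/def2-SVP and 77.4 kcal/mol at B3LYP-D3(BJ)/def2-SVP, a move by -0.1 kcal/mol. Over 143 steps of the class, computed alike, that change has a median of -0.3 kcal/mol; its middle eight tenths run from -1.0 kcal/mol to +0.3 kcal/mol: this step lies inside that span. A small median move, -0.3 kcal/mol: what counts on a next step of this class computed alike is the allowance, 0.7 kcal/mol around the barrier at B3LYP/def2-SVP with the median added: it held in eight of ten or more of these steps. On this step itself 77.5 kcal/mol with the median added gives 77.2 kcal/mol, 0.2 kcal/mol from the 77.4 kcal/mol at B3LYP-D3(BJ)/def2-SVP: within that allowance; taken as it is, the barrier at B3LYP/def2-SVP misses that at B3LYP-D3(BJ)/def2-SVP by 0.1 kcal/mol; this step is itself among the 143 steps counted.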